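Start with what you can read off the drawing. In `CC[C:10](=[C:4]=[O:6])[C:7](C)=[O:2]` the carbon C10 carries an ethyl group and stands between two other carbons: the ketene carbon C4, double-bonded to O6, and C7, which carries a methyl group and the carbonyl oxygen O2. In `[O:5]=[CH:9]C(F)(F)F` the aldehyde carbon C9, double-bonded to O5, carries one hydrogen and the trifluoromethyl group. Here is the whole step with its labels: `CC[C:10](=[C:4]=[O:6])[C:7](C)=[O:2].FC(F)(F)[CH:9]=[O:5]>>CC[C:10]1=[C:7](C)[O:2][C@@H:9](C(F)(F)F)[O:5][C:4]1=[O:6]`. As drawn, from left to right, this step is a [4+2] cycloaddition of an alpha-oxoketene with a carbonyl compound to a 1,3-dioxin-4-one.

Which bonds must change? You can see that O2-C9 and C4-O5 form. The product as drawn has a six-membered ring. In that ring C7-C10 rises to a double bond, while O2-C7, C10-C4 and C9-O5 each drop to a single bond.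

Now, what would you predict from the structures alone? The forecaster reasoned that C4 would be the most reactive electrophile present and that O5 would be the nucleophile to engage it. The forecaster expected C4-O5 to change before O2-C9. The forecaster reasoned that the strongly activated C9 would then take up O2 with no distinct intermediate, so the path should run in a single stage. The forecaster judged that the transition state should lie roughly midway. The forecaster expected the polar character and the trifluoromethyl group to lower the barrier.

Let us walk the path from the reactant end. For the energies on this walk, barriers are counted from the complex of the two partners; unless something else is named they are given in electronic energy, in the gas phase, at B3LYP-D3(BJ)/def2-SVP. For the bonds, the charges are IAO charges and the bond orders are of Wiberg's kind, in the IAO basis.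

Keep your eye on O2-C9 and C4-O5. 3% into the stretch of the path in which the bonds change, the electronic energy at B3LYP-D3(BJ)/def2-SVP in the gas phase stands at 3.4 kcal/mol above the complex of the two partners; O2-C9 is 2.24 Å long (bond order 0.12), C4-O5 is 2.56 Å long (0.03).

Where does the transition state lie? The transition state comes at 41% of the stretch of the path in which the bonds change. The blind forecast that the transition state would be central does not hold: the two forming bonds have made 22% of their change in bond order at the transition state, on average: by that measure (under 40% early, over 60% late) it is early; where it lies on the way, in per cent of the stretch, is another measure.

How high is the climb? For that, the calculation gives a barrier in electronic energy above the complex of the two partners at ωB97M-V/def2-TZVP//B3LYP-D3(BJ)/def2-SVP in the gas phase that comes to 8.4 kcal/mol. Beside it stands a barrier in electronic energy above the complex of the two partners at B3LYP-D3(BJ)/def2-SVP in the gas phase that comes to 5.4 kcal/mol. The blind forecast of 12.0 kcal/mol for the barrier in electronic energy above the complex of the two partners at B3LYP-D3(BJ)/def2-SVP in the gas phase came out 6.6 kcal/mol too high.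

Do the two bonds change together or one after the other? The blind forecast that C4-O5 would change before O2-C9 along the path has the numbers leaning against it: they put O2-C9 ahead, though not by enough on every measure for a firm call. O2-C9 is half changed at 58% of the stretch of the path in which the bonds change. C4-O5 is half changed at 67% of that stretch.

And what shape does the path have? The blind forecast that the path would run in one stage holds: the path runs in one stage.

Now look again at O2-C9 and C4-O5. 74% into the stretch of the path in which the bonds change, the electronic energy at B3LYP-D3(BJ)/def2-SVP in the gas phase stands at 6.3 kcal/mol below the complex of the two partners; O2-C9 is 1.61 Å long (bond order 0.72), C4-O5 is 1.73 Å long (0.59). The point at 74% of that stretch is not the path's end: its energy stands 23.3 kcal/mol above the minimum at the product end of the path. The whole step comes with a -29.6 kcal/mol reaction energy in electronic energy between the minima at the two ends of the path at B3LYP-D3(BJ)/def2-SVP in the gas phase.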